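The ethyl member: `CC/[C:2]([CH3:5])=[CH:3]/[CH:4]=[O:1]>>CC[C:2](=[CH2:5])/[CH:3]=[CH:4]\[OH:1]`
The 3-fluorophenyl member: `Fc1cccc(/[C:2]([CH3:5])=[CH:3]/[CH:4]=[O:1])c1>>Fc1cccc([C:2](=[CH2:5])/[CH:3]=[CH:4]\[OH:1])c1`

Each of the two reactions drawn here, read from left to right, is a [1,5] sigmatropic shift of hydrogen from a methyl group, cis to the carbonyl group, to the oxygen of an enone or enal, giving a dienol.

What stays the same in both: the chain. O1 is double-bonded to C4, C4 is joined to C3, C3 is double-bonded to C2, and C2 carries the methyl carbon C5 with H5 on it. Both reactants are enals, with one hydrogen on C4 and one on C3. The drawn change is shared as well. The H5-O1 bond forms and the H5-C5 bond breaks. C5-C2 rises to a double bond, C2-C3 drops to a single bond, C3-C4 rises to a double bond, and C4-O1 drops to a single bond.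

The one group that differs stands on C2: an ethyl group in the ethyl member, and in the 3-fluorophenyl member a 3-fluorophenyl ring, joined to C2 through a ring carbon, with the fluorine meta to that carbon. C2 makes and breaks no bond as drawn; it lies between C3 and C5, the atom that loses H5. The ethyl member gives a dienol with a methylene end at C5, a hydroxyl group at O1 carrying the former H5, and the ethyl group on C2. The 3-fluorophenyl member gives the corresponding dienol with the ring on C2.

For either member a barrier is the height above the reactant at its lowest located minimum; electronic energy and the gas phase apply to every barrier here; both levels use one set of geometries, optimised at B3LYP-D3(BJ)/def2-SVP; gaps of 1.0 kcal/mol or less are left uncalled.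

For the ethyl member the barrier at B3LYP-D3(BJ)/def2-SVP is 27.8 kcal/mol, for the 3-fluorophenyl member it is 26.3 kcal/mol: the two lie 1.5 kcal/mol apart, and the 3-fluorophenyl member has the lower barrier.

The ethyl member's barrier stands at 28.5 kcal/mol and the 3-fluorophenyl member's at 27.0 kcal/mol at B3LYP-D3(BJ)/def2-TZVP; the gap is 1.5 kcal/mol, and the lower barrier is the 3-fluorophenyl member's.

Between B3LYP-D3(BJ)/def2-SVP and B3LYP-D3(BJ)/def2-TZVP the two barriers move by +0.7 kcal/mol (the ethyl member) and +0.7 kcal/mol (the 3-fluorophenyl member): taken as the 3-fluorophenyl member's barrier less the ethyl member's, the gap is -1.5 kcal/mol before the change and after, the same to the tenth.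

Across 75 counted pairs of 67 reactions in this class, a gap moves by 0.2 kcal/mol in the median where a barrier moves by 1.0 kcal/mol (sizes alone), and by 0.4 kcal/mol or less in eight pairs of ten; of the 28 pairs whose gap is called at B3LYP-D3(BJ)/def2-SVP, the order at B3LYP-D3(BJ)/def2-TZVP is the same in 26, the reverse in none and too close to call in 2; the count takes in this pair too.

As for a further pair of this class, the gap at B3LYP-D3(BJ)/def2-SVP carries over to B3LYP-D3(BJ)/def2-TZVP as it is, within 0.4 kcal/mol in eight cases of ten; against a gap's 0.2 kcal/mol, a barrier's own median move is 1.0 kcal/mol: twice as much or more; the 0.4 kcal/mol comes from the spread of the gaps' moves and says nothing of the error of either level.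

This pair's gap moves by 0.0 kcal/mol, within the allowance of 0.4 kcal/mol; and the order stands: the lower barrier is the 3-fluorophenyl member's at B3LYP-D3(BJ)/def2-SVP and at B3LYP-D3(BJ)/def2-TZVP.

How often such an estimate holds was counted on some computed cases of the class; for further cases it may hold less often.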